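`NC[C:4](C[CH2:7][CH2:6][OH:3])=[O:9]`

Begin with the ring of six atoms in which the bonds change at the saddle point: C4, O9, H3, O3, C6 and C7. Which molecule carries them? The reaction as drawn is `NC[C:4](C[CH2:7][CH2:6][OH:3])=[O:9]>>[O:3]=[CH2:6].NC[C:4]1([OH:9])C[CH2:7]1`. The steps of one class all share one pattern of changing bonds between the same elements; in this step a carbon-carbon bond forms, a hydrogen-oxygen bond forms, a carbon-carbon bond breaks, a hydrogen-oxygen bond breaks, a carbon-oxygen single bond becomes a double bond and a carbon-oxygen double bond becomes a single bond; the members are steps that start from one molecule, taken from two public data sets and computed anew. The class takes in which changing bonds share an atom and leaves out all else in a structure; in size the members go up to 10 non-hydrogen atoms.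

Read the reactant with me. You have `NC[C:4](=[O:9])C[CH2:7][CH2:6][OH:3]`, an open chain that holds a ketone and ends in a hydroxyl group. C4 is the ketone carbon, double-bonded to O9. It bears an aminomethyl group on one side and, on the other, a methylene carbon that joins it to C7. C7 is itself a methylene carbon, bonded to C6, and C6 is a methylene carbon that carries O3, with H3 on O3. Which bonds change? The O3-H3 bond breaks and the O9-H3 bond forms. The C6-C7 bond breaks and the C7-C4 bond forms. C6-O3 rises to a double bond, and C4-O9 drops to a single bond. What do you get? C6 and O3 leave as formaldehyde, `[CH2:6]=[O:3]`. The other product is `NC[C:4]1([OH:9])C[CH2:7]1`, with a new three-membered ring closed by the C7-C4 bond, and C4 now bears the hydroxyl group of O9 and the former H3.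

Measured from the minimum at the reactant end of the path, the two barriers share one level, B3LYP-D3(BJ)/def2-SVP in the gas phase, which also gave geometries and harmonic frequencies; in this class one molecule passes through the saddle point. Zero-point energy is what a molecule's vibrations keep at absolute zero; a barrier takes in its change from starting point to saddle point. -3.4 kcal/mol: that is the correction of this step, whose barrier is 63.9 kcal/mol in electronic energy and 60.5 kcal/mol with zero-point energy. Counted over 162 of the class's steps, the correction has a median of -3.3 kcal/mol; the middle four fifths reach from -4.6 kcal/mol to -2.2 kcal/mol; the step told here lies inside that range. With 3.3 kcal/mol taken off, the electronic barrier met the barrier with zero-point energy within 1.3 kcal/mol in at least four of five counted steps; the same serves for a further step of the class. What the median correction gives here, 60.6 kcal/mol, misses the computed 60.5 kcal/mol by 0.1 kcal/mol: inside the margin.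

How often such an estimate holds was counted on some computed cases of the class; for further cases it may hold less often.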